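Which bonds change in this step, and how does the energy run along the path?

Take it slowly and read the drawing before anything else: `C[SiH:5](C)[CH2:7][C:4](c1ccoc1)=[O:3]>>C[SiH:5](C)[O:3][C:4](c1ccoc1)=[CH2:7]`. On the left, Si5 carries two methyl groups and one hydrogen, and its fourth bond goes to C7, a methylene carbon. C7 is joined to C4, the carbonyl carbon, and C4 holds O3 by a double bond. C4 also bears a furan ring through one of the ring carbons. That furan ring has five members, one of them an oxygen. On the right, the two methyl groups and the hydrogen are still on Si5, and the furan ring is still on C4.

Now compare the two sides. Si5-O3 forms and Si5-C7 breaks. C7-C4 rises to a double bond, and C4-O3 drops to a single bond. As drawn, from left to right, this step is a 1,3-shift of a silyl group from carbon to oxygen. Along the path the bonds change in one stage. O3, C4 and C7 make a chain of three atoms, and Si5 is the atom that passes from one end of it to the other.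

Two conventions come in here, ahead of any number. To begin with, unless something else is named, an energy here is an electronic energy at B3LYP-D3(BJ)/def2-SVP in the gas phase, and a barrier is counted from the minimum at the reactant end of the path. Also, the bond orders are of Wiberg's kind, in the IAO basis.

What lengths do Si5-O3 and Si5-C7 have in the middle of the stretch in which the bonds change, and how high does the energy stand there? 50% into the stretch of the path in which the bonds change, the electronic energy at B3LYP-D3(BJ)/def2-SVP in the gas phase stands at 31.9 kcal/mol above the minimum at the reactant end of the path; Si5-O3 is 1.98 Å long (bond order 0.38), Si5-C7 is 2.25 Å long (0.44).

Where does the transition state lie? The transition state lies at 53% of the stretch of the path in which the bonds change.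

How far have the bond changes come there? Judged by how far the bond changes have come at the transition state, 54% on average (under 40% early, over 60% late), the transition state is central; the per cent of the stretch says where it lies on the way, which is another measure.

How high is the barrier, then? The calculation gives a barrier in electronic energy above the minimum at the reactant end of the path at B3LYP-D3(BJ)/def2-SVP in the gas phase that comes to 32.1 kcal/mol. Right beside it stands a barrier in electronic energy above the minimum at the reactant end of the path at ωB97M-V/def2-TZVP//B3LYP-D3(BJ)/def2-SVP in the gas phase that comes to 28.5 kcal/mol.

Now take a point beyond the transition state and look again at Si5: what lengths do Si5-O3 and Si5-C7 have there, and what is the energy? 74% into the stretch of the path in which the bonds change, the electronic energy at B3LYP-D3(BJ)/def2-SVP in the gas phase stands at 25.5 kcal/mol above the minimum at the reactant end of the path; Si5-O3 is 1.83 Å long (bond order 0.58), Si5-C7 is 2.49 Å long (0.13). At 74% of that stretch the path is not yet at its end: the energy there lies 31.9 kcal/mol above the minimum at the product end of the path. The step comes with a reaction energy of -6.4 kcal/mol in electronic energy between the minima at the two ends of the path at B3LYP-D3(BJ)/def2-SVP in the gas phase.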